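What could the forecaster see, and what stayed hidden from it? It saw the structures and the bonds that change: `O=[C:5]1[O:8][C@H:11]2[CH:6]=[CH:9][C@:3]1(F)[C:4](C1CC1)=[CH:2]2>>O=[C:5]=[O:8].F[c:3]1[cH:9][cH:6][cH:11][cH:2][c:4]1C1CC1`. It saw no length, no energy and no saddle point. As drawn, from left to right, this step is a retro-Diels-Alder loss of carbon dioxide from the bicyclic adduct of a 2-pyrone and an alkyne.

Start with what the drawing settles. The reactant holds a six-membered carbocycle with two double bonds, spanned by a two-atom bridge. The double bonds are drawn at C9-C6 and C4-C2. C3 bears the fluorine, C4 bears the cyclopropyl group, and C11 bears a hydrogen. The carbonyl carbon C5 hangs on C3, and O8 links C5 to C11. C3-C5 and C11-O8 break in the same step, which frees carbon dioxide, `O=C=O`, and leaves the benzene ring of `Fc1ccccc1C1CC1`.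

What has to be estimated from this alone? There are a height, two distances and a position along the path. The forecaster reasoned that forming a benzene ring and releasing carbon dioxide should make the climb easy. Two sigma bonds would still have to stretch substantially in one transition state. The fluorine on C3 was thought to resist the cleavage of C3-C5 slightly. The forecaster concluded that the barrier should lie between the easy and the hard case.

For the distances, the forecaster reasoned that electron deficiency at C11 would spread over the flanking double bonds. It expected O8 to carry negative character as the leaving fragment grew carboxylate-like. It thought C3-C5 would get no comparable polar help. The forecaster concluded that C11-O8 should be stretched further than C3-C5. The forecaster pictured a transition state that would be geometrically central.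

Now the tests, one at a time. Does a true saddle point link the two ends? The optimised structure has a single imaginary frequency of 569i cm-1. Which of the two bonds carries that motion? In this mode, C3-C5 makes up 43% of the stretching of the two breaking bonds in the imaginary mode, and C11-O8 makes up 57% of the stretching of the two breaking bonds in the imaginary mode.

How far has each bond stretched? Along the path one finds C3-C5 at 1.56 Å at the reactant end of the path, then C3-C5 at 1.75 Å at the transition state. The forecast of 1.95 Å for C3-C5 came out 0.20 Å too long. The oxygen end needs the same check, and there the path runs from C11-O8 at 1.47 Å at the reactant end of the path to C11-O8 at 1.91 Å at the transition state. The forecast of 2.15 Å for C11-O8 came out 0.24 Å too long.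

How much bonding remains at that point? By bond order is meant the Wiberg bond order in the IAO basis, by charge the IAO charge, at B3LYP-D3(BJ)/def2-SVP. The bond order of C3-C5 at the transition state, 0.63, is larger than that of C11-O8, 0.46. The ring bonds drawn double in the reactant show a bond order of 1.73 for C9-C6 at the transition state and a bond order of 1.64 for C4-C2. Their neighbours in the ring show a bond order of 1.08 for C3-C9, a bond order of 1.04 for C3-C4, a bond order of 1.15 for C6-C11 and a bond order of 1.18 for C11-C2, taken in two pairs. In the departing fragment the calculation has a bond order of 1.39 for O8-C5.

Set against the whole change, C3-C5 stands at 27% of its change in bond order, and C11-O8 stands at 48% of its change in bond order. The two breaking bonds have made 37% of their change in bond order on average. As to the position on the path, the blind forecast that the transition state would be central does not hold: the saddle point is early.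

That leaves the energies, and a convention has to come with them. Unless something else is named, an energy here is an enthalpy at ωB97M-V/def2-TZVP on geometries from B3LYP-D3(BJ)/def2-SVP in the gas phase, and a barrier is counted from the minimum at the reactant end of the path. What does the whole step release? The calculation has a reaction energy in enthalpy between the minima at the two ends of the path at ωB97M-V/def2-TZVP//B3LYP-D3(BJ)/def2-SVP in the gas phase that comes to -49.1 kcal/mol.

Does the surrounding medium matter for the climb? Going from the gas phase to a conductor-like polarizable continuum model of acetonitrile at B3LYP-D3(BJ)/def2-SVP, in electronic energy, lowers the barrier, counted from the reactant at its lowest located minimum, by 2.0 kcal/mol. Going from the gas phase to a conductor-like polarizable continuum model of toluene at B3LYP-D3(BJ)/def2-SVP, in electronic energy, lowers the barrier, counted from the reactant at its lowest located minimum, by 1.1 kcal/mol.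

A functional is a model, so how does the height look across methods? With the saddle point and the minima on both sides kept as optimised at B3LYP-D3(BJ)/def2-SVP, the barrier in enthalpy above the minimum at the reactant end of the path in the gas phase comes to 11.0 kcal/mol at B3LYP-D3(BJ)/def2-SVP, 10.9 kcal/mol at B3LYP/6-31G(d), 10.3 kcal/mol at B3LYP-D3(BJ)/6-31G(d), 13.4 kcal/mol at PBE0-D3(BJ)/def2-TZVP and 15.9 kcal/mol at ωB97M-V/def2-TZVP. The blind forecast of 24.0 kcal/mol for the barrier in enthalpy above the minimum at the reactant end of the path at ωB97M-V/def2-TZVP//B3LYP-D3(BJ)/def2-SVP in the gas phase came out 8.1 kcal/mol too high.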